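`C[C@@]1(S(C)(=O)=O)C[C@H:3]2[C:5](=O)[O:7][C@@H:8]1[CH:9]=[CH:2]2`

Next to C8 in `C[C@@]1(S(C)(=O)=O)C[C@H:3]2[C:5](=O)[O:7][C@@H:8]1[CH:9]=[CH:2]2>>O=[C:5]=[O:7].C[C@@]1(S(C)(=O)=O)C[CH:3]=[CH:2][CH:9]=[CH:8]1` stands a ring carbon that carries a methyl group and a methylsulfonyl group, and a methylene group links that carbon to C3.

The step drawn here, read from left to right, is a retro-Diels-Alder loss of carbon dioxide from the bicyclic adduct of a 2-pyrone and an alkene.

What is the reactant? The reactant `C[C@@]1(S(C)(=O)=O)C[C@@H:3]2[CH:2]=[CH:9][C@H:8]1[O:7][C:5]2=O` is a bicycle with C3 and C8 as its bridgeheads and three bridges of two atoms each between them: the lactone unit C5 and O7, the alkene carbons C2 and C9, and the pair of saturated carbons just named. C5 carries the carbonyl oxygen, and O7 is the ring oxygen of the lactone.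

Which bonds are gone? C3-C5 breaks and C8-O7 breaks, in the same step, and these cut the lactone bridge from both bridgeheads. No bond forms between atoms that were apart.

What becomes of that bridge? C5 and O7, with the carbonyl oxygen, make up the carbon dioxide `O=[C:5]=[O:7]`, and O7-C5 rises to a double bond.

What is the other product? The molecule `C[C@]1(S(C)(=O)=O)[CH:8]=[CH:9][CH:2]=[CH:3]C1` is a six-membered ring with two carbon-carbon double bonds: C3-C2 rises to a double bond and C9-C8 rises to a double bond, while C2-C9 drops to a single bond.

Which stereocentres remain? C3 and C8 are stereocentres in the reactant and alkene carbons in the product, where the carbon bearing the methylsulfonyl group is the one stereocentre.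

Throughout this class one molecule becomes two; a single level serves throughout, B3LYP-D3(BJ)/def2-SVP in the gas phase, for geometries and harmonic frequencies too; the two reaction energies told here are taken between the separate, relaxed molecules of the two sides, as the product side's energy less the reactant side's; free energies are for ideal gases at 298.15 K, each species at 1 atm. For this step the calculation gives a reaction energy of -7.9 kcal/mol in electronic energy and of -23.2 kcal/mol in free energy: its correction is -15.3 kcal/mol. By itself the entropy term is -13.0 kcal/mol: each of the two products has translation and rotation of its own, where the one reactant had a single share; the rest of the correction, -2.3 kcal/mol, is zero-point energy and thermal enthalpy. Taking every class together, over 8,144 computed steps in which one molecule becomes two, none larger than 24 non-hydrogen atoms, -15.1 kcal/mol is the median correction, and from -17.1 kcal/mol to -13.3 kcal/mol lie four in five; a step of an unknown class can go by this: take 15.1 kcal/mol off its electronic reaction energy, give or take 2.0 kcal/mol. The margin is too narrow for some kinds of splitting, though, which take off about 18 kcal/mol. In this one class 384 steps are counted: median correction -15.2 kcal/mol, four fifths of them between -15.6 kcal/mol and -14.8 kcal/mol; the step told here stands inside that range. The reaction energy in free energy of a further step of this class is estimated by its electronic reaction energy less 15.2 kcal/mol, the margin being 0.4 kcal/mol, as far as that range reaches from the median; it is the correction's spread that the margin measures: how accurate the reaction energy is at this level is another matter. For this step the count of molecules alone leads to -23.0 kcal/mol, the calculation to -23.2 kcal/mol: a gap of 0.2 kcal/mol, inside the count's margin of 2.0 kcal/mol. With the class known, -7.9 kcal/mol less 15.2 kcal/mol comes to -23.1 kcal/mol, which leaves 0.1 kcal/mol to the computed -23.2 kcal/mol, inside the class's margin of 0.4 kcal/mol; here the class's rule comes nearer.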